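`[BH3-:8][NH3+:4].COC(=O)OC[C:6](C)=[O:5]`

Which of H4-O5, H8-C6, H4-N4 and B8-H8 have to be made, and which have to be broken, in `[BH3-:8][NH3+:4].COC(=O)OC[C:6](C)=[O:5]>>[BH2:8][NH2:4].COC(=O)OC[C@@H:6](C)[OH:5]`? The step drawn here, read from left to right, is a transfer of two hydrogens from an amine borane to a carbonyl group.

Start on the left, where you have two molecules. One is `[BH3-:8][NH3+:4]`, the amine borane. As drawn, its boron B8 carries a formal negative charge and its nitrogen N4 a formal positive charge; H4 stands on N4 and H8 on B8. The other is `COC(=O)OC[C:6](C)=[O:5]`, a ketone, with C6 and O5 as its carbonyl group. What sits at C6 besides O5? A methyl group, and a methylene group that is linked through an oxygen to a methyl carbonate.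

Now look at the right, where you again have two molecules. The boron-nitrogen molecule `[BH2:8][NH2:4]` has lost H4 and H8, and neither B8 nor N4 carries a formal charge any more. The second product, `COC(=O)OC[C@@H](C)O`, is a secondary alcohol.

Which bonds are new? H4-O5 forms, and that makes O5 the oxygen of a hydroxyl group. H8-C6 forms as well. Which bonds are gone? H4-N4 breaks, and B8-H8 breaks. And the carbonyl group? C6-O5 drops to a single bond. C6 is drawn as a stereocentre, with one configuration given.

Everything here is at B3LYP-D3(BJ)/def2-SVP in the gas phase, the geometries and harmonic frequencies too; in this class two molecules become two others; the two reaction energies told here are taken between the separate, relaxed molecules of the two sides, as the product side's energy less the reactant side's. For this step the calculation gives a reaction energy of -22.1 kcal/mol in electronic energy and of -20.2 kcal/mol with zero-point energy: its correction is +1.9 kcal/mol. The correction is a change in zero-point energy, the energy that every vibration keeps even at absolute zero: the product side's less the reactant side's. Across all classes, over 2,071 computed steps in which two molecules become two others (none larger than 23 non-hydrogen atoms), the correction has a median of +1.2 kcal/mol, and four in five lie between -0.2 kcal/mol and +1.8 kcal/mol; for a step whose class is not counted, that gives: electronic reaction energy plus 1.2 kcal/mol, margin 1.4 kcal/mol. A step run backwards has the opposite correction, though, so that estimate holds only for steps like those counted. In this class by itself 296 steps are counted: a median correction of +1.7 kcal/mol, with four in five from +1.1 kcal/mol to +2.2 kcal/mol; this step's own correction lies inside that range. For a further step of the class: add 1.7 kcal/mol to its electronic reaction energy to obtain the one with zero-point energy; margin 0.6 kcal/mol, that range's farthest reach from its median; both margins are on the correction between the two kinds of energy, neither on the level's own error. The coarser rule, worked on this step, gives -20.9 kcal/mol where the calculation has -20.2 kcal/mol: 0.7 kcal/mol apart, inside the coarser rule's margin of 1.4 kcal/mol. By the class's median, -22.1 kcal/mol plus 1.7 kcal/mol, the estimate for this step is -20.4 kcal/mol: a gap of 0.2 kcal/mol to the computed -20.2 kcal/mol, inside the class's margin of 0.6 kcal/mol; on this step the class's rule is the closer of the two.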